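This case opens at the reactant end of the path, with the two partners as drawn and each bond in its place. The reaction as drawn is `C[C:5]1=[N+:1]([O-:7])CCC1.CS[C:4]#[C:2]C>>CS[C:4]1=[C:2](C)[C@:5]2(C)CCC[N:1]2[O:7]1`. The step drawn here, read from left to right, is a 1,3-dipolar cycloaddition of a nitrone to an alkyne. The nitrone `C[C:5]1=[N+:1]([O-:7])CCC1` is a five-membered ring of N1, C5 and three methylene groups. C5 carries a methyl group and is joined to N1 by a double bond; N1 bears a formal positive charge, and O7, bonded to N1, a formal negative one. In the alkyne `C[C:2]#[C:4]SC`, C4 carries the methylthio group, C2 carries a methyl group, and a triple bond joins C4 to C2.

Two bonds form: C5-C2 joins the ring carbon of the nitrone to the alkyne carbon with the methyl group, and O7-C4 joins the oxygen to the alkyne carbon with the sulfur. C5-N1 drops to a single bond, C2-C4 is drawn double on the right, and the formal charges on N1 and O7 are gone there. The product then holds a new five-membered ring of C5, N1, O7, C4 and C2, which shares C5-N1 with the old ring. C5 carries four different substituents there and is drawn with a defined configuration.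

The level is B3LYP-D3(BJ)/def2-SVP in the gas phase and the energies are given in electronic energy, unless something else is named; a barrier is counted from the complex of the two partners. By bond order is meant the Wiberg bond order in the IAO basis.

Where do C5 and C2, and O7 and C4, stand near the start of the stretch in which the bonds change? In the calculation, 4% of the way along the stretch of the path in which the bonds change the electronic energy at B3LYP-D3(BJ)/def2-SVP in the gas phase lies 13.3 kcal/mol above the complex of the two partners; C5-C2 measures 2.66 Å (bond order 0.06), O7-C4 measures 2.55 Å (0.06).

Where on that stretch does the transition state lie? The transition state lies at 40% of the stretch of the path in which the bonds change. How high does the transition state stand above the complex? The calculation gives a barrier of 21.5 kcal/mol at B3LYP-D3(BJ)/def2-SVP in the gas phase, in electronic energy, above the complex of the two partners. Alongside it stands a barrier of 23.6 kcal/mol at ωB97M-V/def2-TZVP//B3LYP-D3(BJ)/def2-SVP in the gas phase, in electronic energy, above the complex of the two partners.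

How far have the two forming bonds come at the transition state? The two forming bonds have made 31% of their change in bond order at the transition state, on average: by that measure (under 40% early, over 60% late) it is early; where it lies on the way, in per cent of the stretch, is another measure. Along the path the bonds change in one stage.

What do C5-C2 and O7-C4 show beyond the saddle point, and at what energy? On the computed path, 76% of the way along the stretch of the path in which the bonds change the electronic energy at B3LYP-D3(BJ)/def2-SVP in the gas phase lies 0.9 kcal/mol above the complex of the two partners; C5-C2 measures 1.72 Å (bond order 0.82), O7-C4 measures 1.79 Å (0.70). From the point at 76% of that stretch the energy has 32.9 kcal/mol yet to fall to the minimum at the product end of the path. The drawn step carries a -32.0 kcal/mol reaction energy at B3LYP-D3(BJ)/def2-SVP in the gas phase, in electronic energy, between the minima at the two ends of the path.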